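What sits on the atoms that react in `Clc1ccccc1[N:9]=[N+:6]=[N-:2].C[C:1]1=[CH:5]C1>>C[C@:1]12C[C@H:5]1[N:2]=[N:6][N:9]2c1ccccc1Cl`? N9 carries a benzene ring, and that ring has a chlorine on the carbon next to the one bonded to N9. C1 carries a methyl group and C5 carries one hydrogen. A methylene carbon bridges C1 and C5, closing a three-membered ring.

The step drawn here, read from left to right, is a 1,3-dipolar cycloaddition of an azide to an alkene.

What are the two molecules on the left? One is an aryl azide, a chain of three nitrogens, N9, N6 and N2, drawn with a formal positive charge on N6 and a formal negative charge on N2. The other is a cyclopropene whose double bond is C1-C5.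

What stands on the right? There is one molecule, a bicycle with no formal charges. A five-membered ring of C1, C5, N2, N6 and N9, with a double bond between N2 and N6, shares the edge C1-C5 with the three-membered ring.

Which bonds are new, and which are gone? N9-C1 forms between the nitrogen bearing the benzene ring and the carbon bearing the methyl group. N2-C5 forms between the terminal nitrogen and the carbon bearing the hydrogen. No bond is gone outright. C1-C5 drops to a single bond, and N9-N6 drops to a single bond.

The energies are electronic, in the gas phase; by reaction energy is meant the difference between the separate, relaxed molecules of the two sides; the geometries come from B3LYP-D3(BJ)/def2-SVP and stay the same at both levels.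

For this step the calculation gives a reaction energy of -52.6 kcal/mol at M06-2X/def2-TZVP and of -57.5 kcal/mol at ωB97M-V/def2-TZVP, a shift of -4.9 kcal/mol.

Among the 636 steps counted for this class, the same change of level shifts the reaction energy by -3.4 kcal/mol in the median, by -4.0 kcal/mol to -2.8 kcal/mol in eight of ten; this step, one of those counted, lies under that span.

For a further step in this class, the reaction energy at ωB97M-V/def2-TZVP is estimated as the one at M06-2X/def2-TZVP less 3.4 kcal/mol, allowing 0.6 kcal/mol (how far the span above reaches from its median); the margin is on the shift between the two levels alone, not on how accurate either level is.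

Applied to this step, the rule turns -52.6 kcal/mol into -56.0 kcal/mol (less 3.4 kcal/mol); at ωB97M-V/def2-TZVP the calculation gives -57.5 kcal/mol, a gap of 1.5 kcal/mol, outside the margin.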